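Bonds to make and break in `[CH:5]#[N+:6][NH-:4].C/[CH:7]=[N:8]/c1ccc([N+](=O)[O-])cc1>>C[C@H:7]1[NH:4][N:6]=[CH:5][N:8]1c1ccc([N+](=O)[O-])cc1`: C5-N8 and N4-C7 are new on the product side, and no drawn bond is lost outright. As drawn, from left to right, this step is a 1,3-dipolar cycloaddition of a nitrile imine to an imine.

Left-hand partner, the nitrile imine: a chain of three heavy atoms, C5, N6 and N4. C5 carries one hydrogen and is drawn triple-bonded to N6. N6 has the formal plus charge, and N4, with one hydrogen of its own, has the formal minus charge. Right-hand partner, the imine: C7 carries a methyl group and one hydrogen and is double-bonded to N8, and N8 carries a para-nitrophenyl ring. The methyl group and that aryl ring are drawn trans across the double bond.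

The product side is one molecule, built on a ring of five atoms, three nitrogens and two carbons, in the sequence C7, N4, N6, C5, N8. N8-C7 drops to a single bond. C5-N6 is drawn triple on the reactant side and double on the product side, and it is the one double bond of the new ring. The plus on N6 and the minus on N4 are gone from the product drawing. N8 now has three carbons on it: C5, C7 and the aryl carbon. N4 is bonded to N6 and C7 and carries a hydrogen. C7 is a stereocentre, with methyl, hydrogen, N4 and N8 on one carbon, and the product is drawn as one enantiomer.

A reaction energy is the difference between the separate, relaxed molecules of the two sides; the energies are electronic, in the gas phase; the geometries come from B3LYP-D3(BJ)/def2-SVP and stay the same at both levels. This step's reaction energy reads -61.0 kcal/mol at B3LYP-D3(BJ)/def2-SVP and -63.0 kcal/mol at ωB97M-V/def2-TZVP, a shift of -2.0 kcal/mol. Within the class, over 49 counted steps, the shift has a median of -3.0 kcal/mol, eight of ten from -4.9 kcal/mol to -1.7 kcal/mol; this step, one of those counted, lies inside that span. With a further step of this class in hand, the reaction energy at ωB97M-V/def2-TZVP is estimated as the one at B3LYP-D3(BJ)/def2-SVP less 3.0 kcal/mol, give or take 1.9 kcal/mol, that span's farthest reach from its median; what the margin covers is the shift's spread among the counted steps, not the error of either level. For this step the rule yields -61.0 kcal/mol less 3.0 kcal/mol, that is -64.0 kcal/mol; the calculation at ωB97M-V/def2-TZVP has -63.0 kcal/mol, a gap of 1.0 kcal/mol, inside the margin.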